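`[SH-:7].C1C[C@@H:6]([Br:1])[CH2:5]C1`

Let us start where the forecaster started, with nothing but the drawn structures. The forecaster thought at once of a bimolecular elimination in which proton loss and departure of bromide would go in a single motion. The forecaster judged the sulfur anion to be soft, large and weakly basic, and it thought of bromide on a secondary carbon as a good leaving group. The forecaster reasoned that this pairing would let the proton transfer trail somewhat, so that H5-C5 should be stretched yet still present and S7-H5 should still be long. It reasoned further that the ring carbons would offer only mild help to any developing charge, so nothing should speed the step up. The forecaster argued that a polar medium would stabilise the free anion against the diffuse transition state, and that weak basicity and the effort of reaching the anti alignment in the ring would add to the barrier. For the position of the saddle point, the forecaster expected a central one.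

Now we draw the players on the board: partner A is `[SH-:7]`, which bears S7, and partner B is `[Br:1][CH:6]1CCC[CH2:5]1`, which bears Br1, C5, C6 and H5. The whole step is `[SH-:7].C1C[C@@H:6]([Br:1])[CH2:5]C1>>[SH2:7].[Br-:1].C1C[CH:6]=[CH:5]C1`. Reading the labels, S7-H5 forms, H5-C5 breaks and C6-Br1 breaks, and the ring of five carbons is left with a double bond where C5 and C6 sit.

We turn to the optimised saddle point, which has the anti shape. It carries a single imaginary frequency of 244i cm-1, and around the transferring proton and the leaving group we find an angle S7-H5-C5 of 166° at the transition state and an angle H5-C5-C6-Br1 of -166° at the transition state.

How long is the new bond to sulfur there? The calculation places S7-H5 at 1.97 Å at the transition state, against S7-H5 at 1.36 Å at the product end of the path. The blind forecast of 1.62 Å for S7-H5 at the transition state came out 0.35 Å too short.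

Next we look at the bond that releases the proton. The optimised structures have H5-C5 at 1.10 Å at the reactant end of the path and H5-C5 at 1.22 Å at the transition state. On that distance, the forecast of 1.38 Å for H5-C5 came out 0.16 Å too long.

The leaving group comes next on the board: we read C6-Br1 at 2.03 Å at the reactant end of the path and C6-Br1 at 2.82 Å at the transition state.

Lengths alone do not tell us how far each bond has travelled, and for that we need a convention: the charges are IAO charges and the bond orders are of Wiberg's kind, in the IAO basis, at B3LYP-D3(BJ)/ma-def2-SVP (with p functions on hydrogen). With it in hand, S7-H5 stands at 26% of its change in bond order at the transition state, and H5-C5 stands at 34% of its change in bond order. For the bond to bromine, C6-Br1 stands at 74% of its change in bond order. Along the whole path, along the path the bonds change in one stage. Averaging is done for us: the three forming and breaking bonds have made 44% of their change in bond order on average at the transition state. Where does that leave the saddle point between its two ends? The blind forecast that the transition state would be central holds: the saddle point is central.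

Where does the charge go meanwhile? On bromine we find a charge of -0.20 e on Br1 at the reactant end of the path and a charge of -0.81 e on Br1 at the transition state; on sulfur, a charge of -1.04 e on S7 at the reactant end of the path and a charge of -0.78 e on S7 at the transition state.

Only now do we ask about energies, and a word on conventions comes before them: the level is M06-2X/def2-TZVP//B3LYP-D3(BJ)/ma-def2-SVP (with p functions on hydrogen) in a conductor-like polarizable continuum model of acetonitrile and the energies are given in electronic energy, unless something else is named; a barrier is counted from the complex of the two partners; the geometries were optimised in that medium too. Between the ends of the path the computation yields a reaction energy in electronic energy between the minima at the two ends of the path at M06-2X/def2-TZVP//B3LYP-D3(BJ)/ma-def2-SVP (with p functions on hydrogen) in a conductor-like polarizable continuum model of acetonitrile that comes to -10.1 kcal/mol. The climb itself is a barrier in electronic energy above the complex of the two partners at M06-2X/def2-TZVP//B3LYP-D3(BJ)/ma-def2-SVP (with p functions on hydrogen) in a conductor-like polarizable continuum model of acetonitrile that comes to 21.5 kcal/mol. As to that height, the blind forecast of 21.0 kcal/mol for the barrier in electronic energy above the complex of the two partners at M06-2X/def2-TZVP//B3LYP-D3(BJ)/ma-def2-SVP (with p functions on hydrogen) in a conductor-like polarizable continuum model of acetonitrile came out 0.5 kcal/mol too low, which counts as a hit.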